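`C1CO[B:9]([CH3:8])O1.N#Cc1cccc([C:5](=[O:4])[OH:1])c1`

Seeing the structures, one thinks at once of the methyl group on boron, which has to take up H1 in `C1CO[B:9]([CH3:8])O1.N#Cc1cccc([C:5](=[O:4])[OH:1])c1>>[CH4:8].N#Cc1cccc([C:5]([O:4][B:9]2OCCO2)=[O:1])c1`. As drawn, from left to right, this step is a protonolysis of a carbon-boron bond by a carboxylic acid through a six-membered ring. Partner A is `[CH3:8][B:9]1OCCO1`, which bears C8 and B9, and partner B is `N#Cc1cccc([C:5](=[O:4])[OH:1])c1`, which bears O1, O4, C5 and H1. In partner A, B9 stands in a five-membered ring that holds two oxygen atoms and two carbon atoms, and it carries C8 as its methyl group. In partner B, O1 carries H1, O4 is the doubly bonded oxygen on C5, and a cyano group stands in the meta position of the benzene ring. Two bonds form, B9-O4 and C8-H1, and two break, B9-C8 and H1-O1. O1-C5 gains double-bond character and C5-O4 drops to a single bond. The atoms B9, C8, H1, O1, C5 and O4 make up the ring of six atoms at the transition state.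

The forecaster reasoned that this methyl group would be a poor proton acceptor because its carbon was not basic. The forecaster thought that the boron-carbon bond was strong and that it would have to be loosened before the proton could be accepted. The oxygens on boron should reduce its Lewis acidity through lone-pair donation. The forecaster expected the initial coordination of O4 to boron to be only weakly stabilizing. The cyano group should make the acid somewhat stronger and the proton readier to leave, and it should also make O4 a poorer donor toward boron. The forecaster judged that these two effects would roughly cancel. The forecaster inferred a figure for the barrier from these considerations. At the transition state, B9-O4 was expected to be well advanced and yet clearly longer than a completed bond. H1-O1 should be stretched, with the proton roughly midway between O1 and C8. The forecaster reasoned that bond formation and bond breaking would be comparably developed, and it concluded that the transition state would lie centrally between reactant complex and products.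

The calculation locates a saddle point with a single imaginary frequency of 1248i cm-1. The path runs in one stage. In this motion of the atoms, H1-O1 makes up 51% of the stretching of the four forming and breaking bonds in the imaginary mode, and C8-H1 makes up 47% of the stretching of the four forming and breaking bonds in the imaginary mode. For the atoms around boron, B9-C8 makes up 2% of the stretching of the four forming and breaking bonds in the imaginary mode, and B9-O4 makes up 0% of the stretching of the four forming and breaking bonds in the imaginary mode.

The acid enters the path with H1-O1 measuring 1.00 Å at the reactant end of the path. The optimised saddle point has H1-O1 measuring 1.28 Å at the transition state. The forecast of 1.30 Å for H1-O1 turned out 0.02 Å too long, which counts as a hit. The new bond to boron ends the path with B9-O4 measuring 1.39 Å at the product end of the path. At the saddle point the structure shows B9-O4 measuring 1.54 Å at the transition state. The forecast of 1.65 Å for B9-O4 turned out 0.11 Å too long, which counts as a hit. The carbon side of the proton transfer shows C8-H1 measuring 1.36 Å beside C8-H1 measuring 1.10 Å at the product end of the path. The bond that breaks at boron shows B9-C8 measuring 1.56 Å at the reactant end of the path and B9-C8 measuring 1.82 Å at the transition state.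

To compare the bonds on one scale, the bond orders are of Wiberg's kind, in the IAO basis and the charges are IAO charges, at B3LYP-D3(BJ)/def2-SVP. The bond order of B9-O4 at the transition state, 0.70, is larger than that of C8-H1, 0.37, and the bond order of H1-O1 at the transition state, 0.38, is smaller than that of B9-C8, 0.58. Inside the carboxyl unit, the saddle point carries a bond order of 1.46 for O1-C5 at the transition state and a bond order of 1.32 for C5-O4. How far has each bond come? B9-O4 stands at 70% of its change in bond order, while H1-O1 stands at 48% of its change in bond order. B9-C8 stands at 42% of its change in bond order, and C8-H1 stands at 38% of its change in bond order. At the transition state, B9-O4 is further along than H1-O1. The four forming and breaking bonds have made 49% of their change in bond order on average at the transition state. The blind forecast that the transition state would be central holds: the transition state is central.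

Next comes the charge. The oxygen that binds boron carries a charge of -0.48 e on O4 at the reactant end of the path and a charge of -0.36 e on O4 at the transition state. The methyl carbon carries a charge of -0.56 e on C8 at the reactant end of the path and a charge of -0.62 e on C8 at the transition state. The travelling hydrogen carries a charge of 0.35 e on H1 at the reactant end of the path and a charge of 0.32 e on H1 at the transition state. Between the two molecules, partner B has given up 0.15 e of charge at the transition state, and partner A has taken up 0.15 e of charge at the transition state. The orbitals of the two molecules place the HOMO of partner A at -7.6 eV at B3LYP-D3(BJ)/def2-SVP and the LUMO of partner B at -2.2 eV at B3LYP-D3(BJ)/def2-SVP. The gap from the HOMO of partner A to the LUMO of partner B at B3LYP-D3(BJ)/def2-SVP, 5.4 eV, is smaller than the gap from the HOMO of partner B to the LUMO of partner A at B3LYP-D3(BJ)/def2-SVP, 9.0 eV.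

The energies start from one convention: the level is B3LYP-D3(BJ)/def2-TZVP//B3LYP-D3(BJ)/def2-SVP in the gas phase, the energies are given in free energy (harmonic, 1 atm) and a barrier is counted from the complex of the two partners, unless something else is named. Bending both molecules into their saddle-point shapes has its price, and the electronic distortion energy of partner B at B3LYP-D3(BJ)/def2-SVP in the gas phase, 35.7 kcal/mol, is smaller than that of partner A, 50.5 kcal/mol. Between the two ends of the path the calculation has a -13.7 kcal/mol reaction energy at B3LYP-D3(BJ)/def2-TZVP//B3LYP-D3(BJ)/def2-SVP in the gas phase, in free energy (harmonic, 1 atm), between the minima at the two ends of the path. The climb itself remains. With the saddle point and the minima on both sides kept as optimised at B3LYP-D3(BJ)/def2-SVP, the barrier in free energy (harmonic, 1 atm) above the complex of the two partners in the gas phase comes to 36.6 kcal/mol at B3LYP-D3(BJ)/def2-SVP, 40.0 kcal/mol at B3LYP/6-31G(d), 32.4 kcal/mol at PBE0-D3(BJ)/def2-SVP, 36.4 kcal/mol at ωB97M-V/def2-TZVP and 38.9 kcal/mol at B3LYP-D3(BJ)/def2-TZVP. The blind forecast of 34.0 kcal/mol for the barrier in free energy (harmonic, 1 atm) above the complex of the two partners at B3LYP-D3(BJ)/def2-TZVP//B3LYP-D3(BJ)/def2-SVP in the gas phase turned out 4.9 kcal/mol too low.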